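Question: what does "the barrier" of the ring closure between `C/[CH:8]=[CH:4]/[CH:7]=[CH:9]/C#N` and `[O:6]=[CH:2]C(F)(F)F` mean, and from which starting point, at which level and in which medium is it counted?

Answer. Two bonds have to be made: C9-C2 forms and C8-O6 forms. Within the four-carbon chain, C9-C7 drops to a single bond, C4-C8 drops to a single bond, and C7-C4 rises to a double bond. In the aldehyde, C2-O6 drops to a single bond. No bond is broken outright. The whole change reads `C/[CH:8]=[CH:4]/[CH:7]=[CH:9]/C#N.FC(F)(F)[CH:2]=[O:6]>>C[C@@H:8]1[CH:4]=[CH:7][C@H:9](C#N)[C@H:2](C(F)(F)F)[O:6]1`. The product `C[C@@H:8]1[CH:4]=[CH:7][C@H:9](C#N)[C@H:2](C(F)(F)F)[O:6]1` is a six-membered ring holding one oxygen atom, with the methyl group on C8, the cyano group on C9 and the trifluoromethyl group on C2. At the saddle point the reacting atoms form a ring of six atoms, and its shape is endo.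

How high is this one saddle point, and above what? A convention comes in here: what follows is electronic energy at ωB97M-V/def2-TZVP on geometries from B3LYP-D3(BJ)/def2-SVP in the gas phase wherever nothing else is named, with each barrier counted from the separated molecules. On that footing the calculation gives a barrier in electronic energy above the separated molecules at ωB97M-V/def2-TZVP//B3LYP-D3(BJ)/def2-SVP in the gas phase that comes to 17.6 kcal/mol.

What does the other starting point do? The two partners can meet in a complex on the way to the saddle point, and the climb from there is a barrier in electronic energy above the complex of the two partners at ωB97M-V/def2-TZVP//B3LYP-D3(BJ)/def2-SVP in the gas phase that comes to 18.9 kcal/mol. At the level of the geometry itself, counted from the complex of the two partners the barrier in electronic energy at B3LYP-D3(BJ)/def2-SVP in the gas phase is 3.8 kcal/mol higher than counted from the separated molecules. One caution: in a basis of this size each partner borrows the other's basis functions once the two are close, which lowers the complex and the transition state by a few kcal/mol against the separated molecules (basis-set superposition).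

What do other levels make of the same geometries? Side by side, with the saddle point and the minima on both sides kept as optimised at B3LYP-D3(BJ)/def2-SVP, the barrier in electronic energy above the separated molecules in the gas phase comes to 12.3 kcal/mol at B3LYP-D3(BJ)/def2-SVP, 15.9 kcal/mol at M06-2X/6-311+G(d,p), 18.0 kcal/mol at M06-2X/def2-TZVP, 14.8 kcal/mol at PBE0-D3(BJ)/def2-TZVP and 17.6 kcal/mol at ωB97M-V/def2-TZVP. As shifts, set against B3LYP-D3(BJ)/def2-SVP, PBE0-D3(BJ)/def2-TZVP//B3LYP-D3(BJ)/def2-SVP raises the barrier, counted from the separated molecules, by 2.6 kcal/mol, both in electronic energy in the gas phase. Next, set against B3LYP-D3(BJ)/def2-SVP, M06-2X/6-311+G(d,p)//B3LYP-D3(BJ)/def2-SVP raises the barrier, counted from the separated molecules, by 3.7 kcal/mol, both in electronic energy in the gas phase. Then, set against B3LYP-D3(BJ)/def2-SVP, M06-2X/def2-TZVP//B3LYP-D3(BJ)/def2-SVP raises the barrier, counted from the separated molecules, by 5.8 kcal/mol, both in electronic energy in the gas phase.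

What does a surrounding medium do? For acetonitrile, going from the gas phase to a conductor-like polarizable continuum model of acetonitrile at B3LYP-D3(BJ)/def2-SVP, in electronic energy, moves the barrier, counted from the separated molecules, by 0.2 kcal/mol, which counts as about the same. In the second model of that solvent, going from the gas phase to the SMD (solvation model based on density) continuum model of acetonitrile at B3LYP-D3(BJ)/def2-SVP, in electronic energy, moves the barrier, counted from the separated molecules, by 0.1 kcal/mol, which counts as about the same. For toluene, going from the gas phase to a conductor-like polarizable continuum model of toluene at B3LYP-D3(BJ)/def2-SVP, in electronic energy, moves the barrier, counted from the separated molecules, by 0.1 kcal/mol, which counts as about the same. In its second model, going from the gas phase to the SMD (solvation model based on density) continuum model of toluene at B3LYP-D3(BJ)/def2-SVP, in electronic energy, moves the barrier, counted from the separated molecules, by 0.8 kcal/mol, which counts as about the same.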